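`C[N:8]1[C:4](=[O:2])[C:3](=O)[C:9](Cl)=[C:1]1c1c(F)c(F)c(F)c(F)c1F>>C/[N:8]=[C:1](\c1c(F)c(F)c(F)c(F)c1F)[C:9](Cl)=[C:3]=O.[C-:4]#[O+:2]`

`C[N:8]1[C:4](=[O:2])[C:3](=O)[C:9](Cl)=[C:1]1C1CCCC1>>C/[N:8]=[C:1](\C1CCCC1)[C:9](Cl)=[C:3]=O.[C-:4]#[O+:2]`

The two reactions shown share their class: either one, taken from left to right as drawn, is a loss of carbon monoxide from a pyrrole-2,3-dione to an imidoylketene.

The pentafluorophenyl member and the cyclopentyl member share one core on the left-hand side: a five-membered ring of one nitrogen and four carbons, with a methyl group on the nitrogen and two adjacent carbonyl groups. Around the ring run N8, C4, C3, C9 and C1, with O2 on C4, a second carbonyl oxygen on C3, a chlorine on C9 and a double bond between C9 and C1. The right-hand side of each reaction holds two molecules: carbon monoxide, made of C4 and O2, and an open chain in which N8, C1, C9 and C3 are linked in that order, with an imine at one end and a ketene at the other. Two ring bonds are gone: N8-C4 breaks and C4-C3 breaks. No bond joins two atoms that were unconnected on the left-hand side. N8-C1 rises to a double bond, C3-C9 rises to a double bond, and C9-C1 drops to a single bond. C4-O2 becomes the triple bond of carbon monoxide. The one group that is changed is the substituent on C1: a pentafluorophenyl ring in the pentafluorophenyl member, a cyclopentyl ring in the cyclopentyl member. On each side it sits on C1, whose bonds to N8 and C9 change order; N8-C4 and C4-C3, the bonds that break, lie further off, and C1 is an end of neither.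

Only the level changes; the reaction energies stay electronic and in the gas phase; which member has the lower, that is the more negative, reaction energy is said only for differences above 1.0 kcal/mol; for both members the reaction energy is taken between the separate, relaxed molecules of the two sides, right-hand side less left-hand side; the same structures, those optimised at B3LYP-D3(BJ)/def2-SVP, are used at both levels.

The pentafluorophenyl member's reaction energy at B3LYP-D3(BJ)/def2-SVP amounts to 43.8 kcal/mol, the cyclopentyl member's to 48.1 kcal/mol; the two differ by 4.3 kcal/mol, with the pentafluorophenyl member the lower.

The reaction energies at B3LYP-D3(BJ)/def2-TZVP are 35.1 kcal/mol (the pentafluorophenyl member) and 40.2 kcal/mol (the cyclopentyl member): the pentafluorophenyl member is lower in reaction energy by 5.1 kcal/mol.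

On paper, the cyclopentyl member's reaction forwards and the pentafluorophenyl member's backwards add up to an exchange, whose energy is the cyclopentyl member's reaction energy less the pentafluorophenyl member's.

From B3LYP-D3(BJ)/def2-SVP to B3LYP-D3(BJ)/def2-TZVP, -8.7 kcal/mol is the shift of the pentafluorophenyl member's reaction energy and -7.9 kcal/mol that of the cyclopentyl member's; that takes the difference from +4.3 kcal/mol to +5.1 kcal/mol: a change of 0.8 kcal/mol.

From 158 reactions of this class 252 pairs were formed and counted: one reaction energy shifts by 9.0 kcal/mol and a pair's difference by 0.3 kcal/mol (median sizes); in eight pairs out of ten the difference changes by 0.6 kcal/mol at most; 196 pairs can be ranked at B3LYP-D3(BJ)/def2-SVP, and at B3LYP-D3(BJ)/def2-TZVP the ranking is unchanged in 187, reversed in none and lost, as too close, in 9; the pairs counted for the class include this pair.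

In the case of one more pair from this class, take the difference at B3LYP-D3(BJ)/def2-TZVP to be its value at B3LYP-D3(BJ)/def2-SVP: within 0.6 kcal/mol of that value eight times out of ten; of the 196 ranked pairs the ranking survives in 187; one reaction energy alone shifts by 9.0 kcal/mol in the median, at least double the 0.3 kcal/mol of a difference; the accuracy of either level is not what these counts test.

In this pair the difference changes by 0.8 kcal/mol, outside the rule's 0.6 kcal/mol; at B3LYP-D3(BJ)/def2-SVP as at B3LYP-D3(BJ)/def2-TZVP, the lower reaction energy belongs to the pentafluorophenyl member.

How often such an estimate holds was counted on some computed cases of the class; for further cases it may hold less often.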